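In the step `COc1ccc([C:5]2=[CH:8][CH2:6][N:9]=[N:1][CH2:3]2)cc1>>COc1ccc([C:5]([CH:8]=[CH2:6])=[CH2:3])cc1.[N:9]#[N:1]`, a para-methoxyphenyl group sits on the ring carbon C5, and C5 is one end of the ring's carbon-carbon double bond. As drawn, from left to right, this step is a retro-Diels-Alder loss of dinitrogen from a 3,6-dihydropyridazine to a diene. The reactant is a six-membered ring of four carbons and two nitrogens, read round as C5, C8, C6, N9, N1, C3. C5 and C8 share the carbon-carbon double bond, and N9 and N1 share the nitrogen-nitrogen double bond. C8 bears one hydrogen. C6 and C3 are methylene carbons, each bearing two hydrogens and each joined to one ring nitrogen: C6 to N9, C3 to N1. The aryl group is the only substituent on the ring, and C5 is the only reacting carbon that bears no hydrogen. The methoxy group stands para to C5 on the benzene ring, and that ring carries no drawn change. Both carbon-nitrogen bonds of the six-membered ring are lost: C6-N9 breaks and C3-N1 breaks, so the ring opens and the two nitrogens leave as one molecule. N1-N9 rises to a triple bond. C6-C8 rises to a double bond, C5-C3 rises to a double bond, and C8-C5 drops to a single bond. The new organic product is an open-chain diene with methylene ends at C6 and C3, and its central carbon C5 bears the aryl group. Electronic energies in the gas phase, barriers from the reactant at its lowest located minimum; both levels on geometries from B3LYP-D3(BJ)/def2-SVP. At M06-2X/def2-TZVP this step's barrier is 12.3 kcal/mol, at ωB97M-V/def2-TZVP 13.3 kcal/mol: a move by +1.0 kcal/mol. For that change the class's median is +1.1 kcal/mol over 326 steps computed alike; eight of ten lie between +0.9 kcal/mol and +1.5 kcal/mol; this step lies inside that span. What to allow for on a next step of this class computed alike: 0.4 kcal/mol around the barrier at M06-2X/def2-TZVP with the class's median added, as in eight of ten or more of these steps. For this step the sum is 13.4 kcal/mol and the barrier at ωB97M-V/def2-TZVP 13.3 kcal/mol: 0.1 kcal/mol apart, within the allowance.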